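Which bonds of `COC(=O)O[C:2]1=[C:3](C(F)(F)F)[CH2:1][N:9]=[N:6][CH2:7]1>>COC(=O)O[C:2]([C:3](C(F)(F)F)=[CH2:1])=[CH2:7].[N:9]#[N:6]` have to break, which others change their order, and what barrier does this step carry?

Two bonds have to break: C1-N9 and C7-N6. The step drawn here, read from left to right, is a retro-Diels-Alder loss of dinitrogen from a 3,6-dihydropyridazine to a diene.

The reactant is built on a ring of six atoms, four carbons and two nitrogens. Read round the ring, the atoms run C2, C3, C1, N9, N6, C7, and C7 closes back onto C2. The ring has two double bonds as drawn, one between C2 and C3 and one between N9 and N6; all its other bonds are single. C1 and C7 are methylene carbons, each bearing two hydrogens, and each is bonded to one ring nitrogen: C1 to N9, C7 to N6. The two nitrogens carry no hydrogen and no substituent. C3 bears a trifluoromethyl group. C2 bears a methyl carbonate group, attached through an oxygen that links C2 to the carbonyl carbon, while a second single-bonded oxygen on that carbon carries the methyl group.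

N6 and N9 leave the carbon skeleton as one diatomic molecule, and N6-N9 rises to a triple bond. C1-C3 rises to a double bond, C2-C7 rises to a double bond, and C3-C2 drops to a single bond. What is new in the diene `[CH2:7]=[C:2](OC(=O)OC)[C:3](=[CH2:1])C(F)(F)F` is its pair of terminal methylene ends, C1 on C3 and C7 on C2, joined through the single bond C3-C2.

The two barriers are taken from the reactant at its lowest located minimum; one level serves throughout, B3LYP-D3(BJ)/def2-SVP, for geometries and harmonic frequencies too; free energies are for an ideal gas at 1 atm, 298.15 K; in this class one molecule passes through the saddle point. The Gibbs free energy of activation is the electronic barrier plus the changes in zero-point energy and thermal enthalpy, plus the entropy term, which is minus the temperature times the change in entropy. In free energy the barrier of this step reads 9.0 kcal/mol, in electronic energy 10.3 kcal/mol: they differ by the correction, -1.3 kcal/mol. The class is counted over 337 steps: their median correction is -1.9 kcal/mol, and four in five of them fall between -2.3 kcal/mol and -1.3 kcal/mol; the step told here lies at the upper end of that range. An estimate for a further step of the class: its electronic barrier with 1.9 kcal/mol taken off, give or take 0.6 kcal/mol; at least four counted steps in five bear that out. The rule's answer for this step is 8.4 kcal/mol, the calculated barrier 9.0 kcal/mol; they part by 0.6 kcal/mol: inside the margin.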